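What does it cost to put a carboxylate oxygen onto the carbon of chloromethane? I write the step down: `N(C(C(Nc1ccc(C)cc1)=O)=O)c1cc(c(OC[C:6](=O)[O-:5])cc1)F.[CH3:8][Cl:4]>>Cc1ccc(NC(C(=O)Nc2ccc(c(F)c2)OC[C:6]([O:5][CH3:8])=O)=O)cc1.[Cl-:4]`. The step is an SN2 attack on an alkyl halide by a carboxylate.

I read the bonds. O5-C8 forms. C8-Cl4 breaks. That is one new bond and one lost bond among the drawn changes.

Now the neighbours. C8 carries three hydrogens and Cl4. O5 bears the negative charge as drawn and sits on C6. C6 also carries a double-bonded oxygen and a methylene group. That methylene is joined through an ether oxygen to a benzene ring. The ring has a fluorine on the carbon next to the one bearing the ether oxygen. Further out I see two amide groups, joined carbonyl to carbonyl, and a second benzene ring with a methyl group. In the product, O5 is bonded to both C6 and C8, and chloride stands apart.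

So I have questions. How close is O5 to C8 at the transition state? How stretched is C8-Cl4? How much of each bond is there? Which partner gives up electrons? I take them one at a time.

Lengths come first. The optimised structure has 1.99 Å for O5-C8 and 2.27 Å for C8-Cl4 at the saddle. I need reference lengths to read those against. The calculation finds C8-Cl4 measuring 1.81 Å at the path's start, and O5-C8 at 1.47 Å at the product end.

Next I want the bonding, and here GFN2-xTB gave charges and Wiberg bond orders. The saddle point shows an O5-C8 bond order of 0.35 at the saddle point, beside a C8-Cl4 bond order of 0.52. And the bond from O5 to C6, drawn single on both sides? I read a C6-O5 bond order of 1.41.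

Now the electrons. The substrate has given up charge at the transition state, and the chloromethane has taken up charge at the transition state.

That leaves the height. OrbMol v2 (a neural network potential) yielded energies and coordinates. Here, barriers start from the partners' complex, as gas-phase electronic energy, if nothing else is said. For this step I write down a barrier that comes to 17.6 kcal/mol. The path was traced from a single initial conformer. The potential imitates ωB97M-V/def2-TZVPD.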